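`CC(C)(C)[S@@:4](=O)[O:3][CH2:1][C:6](C(=O)C(F)(F)F)=[CH2:9]`

The bonds to make and break are C9-S4, which forms, and C1-O3, which breaks, and the drawing of the reaction carries their labels: `CC(C)(C)[S@@:4](=O)[O:3][CH2:1][C:6](C(=O)C(F)(F)F)=[CH2:9]>>CC(C)(C)[S:4](=O)([CH2:9][C:6](C(=O)C(F)(F)F)=[CH2:1])=[O:3]`. As drawn, from left to right, this step is a [2,3] rearrangement of an allyl sulfinate to an allyl sulfone.

The reactant, `[CH2:9]=[C:6]([CH2:1][O:3][S@:4](=O)C(C)(C)C)C(=O)C(F)(F)F`, is an open chain. Its sulfur, S4, carries a tert-butyl group, a doubly bonded oxygen, the singly bonded O3 and a lone pair, and it is drawn as a stereocentre with a set configuration. O3 links S4 to C1, a methylene carbon. C1 is joined to C6, an alkene carbon whose double bond runs to C9, the terminal methylene. C6 also bears a ketone carbonyl, and that carbonyl carbon carries a trifluoromethyl group. Both ends of the allyl unit, C1 and C9, hold two hydrogens each. At the saddle point the reacting atoms S4, O3, C1, C6 and C9 form a ring of five atoms.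

The product, `[CH2:1]=[C:6]([CH2:9][S:4](=O)(=[O:3])C(C)(C)C)C(=O)C(F)(F)F`, is a sulfone: the new C9-S4 bond ties sulfur to carbon, and S4 carries two doubly bonded oxygens, the tert-butyl group and C9, with no stereocentre left. O3-S4 rises to a double bond. C9-C6 drops to a single bond and C6-C1 rises to a double bond. C1, free of oxygen, is the new alkene end, and C9 is a methylene between S4 and C6.

In this class one molecule passes through the saddle point; level, geometries and harmonic frequencies: B3LYP-D3(BJ)/def2-SVP, gas phase; both barriers count from the reactant at its lowest located minimum. To the electronic barrier is added the change in zero-point energy, the energy that a molecule's vibrations keep even at absolute zero. A barrier of 26.7 kcal/mol with zero-point energy stands beside this step's electronic barrier of 27.0 kcal/mol: the correction is -0.3 kcal/mol. 98 steps counted for the class: a median correction of -1.2 kcal/mol, four in five between -1.5 kcal/mol and -0.9 kcal/mol; this step's correction lies over that range. Expect a further step's barrier with zero-point energy to be its electronic barrier less 1.2 kcal/mol, with a margin of 0.3 kcal/mol, as in at least four of five counted steps of the class. What the median correction gives here, 25.8 kcal/mol, misses the computed 26.7 kcal/mol by 0.9 kcal/mol: outside the margin. The def2-SVP basis is too small for the bonds of oxidised sulfur. On the same geometries the more reliable ωB97M-V/def2-TZVP gives this step an electronic barrier of 22.7 kcal/mol.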